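`C1CC([NH2+:5][BH3-:7])C1.[CH2:6]=[O:9]`

Let us put on the board what has to happen: H5-N5 and B7-H7 break, H5-O9 and H7-C6 form, all in `C1CC([NH2+:5][BH3-:7])C1.[CH2:6]=[O:9]>>C1CC([NH:5][BH2:7])C1.[CH3:6][OH:9]`. As drawn, from left to right, this step is a transfer of two hydrogens from an amine borane to a carbonyl group.

Now the left side of the board. The amine borane carries a four-membered carbon ring. N5 has four bonds, to the ring, to B7, to H5 and to a second hydrogen, and it bears a formal plus charge. B7 has four bonds as well, to N5, to H7 and to two other hydrogens, and it bears a formal minus charge. The second molecule is small: C6 carries two hydrogens and a double bond to O9.

On the right side, H7 has left boron for carbon and H5 has left nitrogen for oxygen. C6 now carries three hydrogens and O9 carries one, so C6-O9 drops to a single bond. N5 and B7 are bonded to one another on both sides as drawn, each with three bonds on the right and with no formal charge there.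

That is all the drawing tells us. What it leaves open is where the transition state lies and what the energy does along the way, and we fix our conventions before we walk the path. The level is B3LYP-D3(BJ)/def2-SVP in the gas phase and the energies are given in electronic energy, unless something else is named; a barrier is counted from the complex of the two partners. For the bonds, by bond order is meant the Wiberg bond order in the IAO basis.

We follow the path from the left side of the board, with our eyes on the two hydrogens H5 and H7 and on their neighbours N5, B7, O9 and C6. 1% into the stretch of the path in which the bonds change, the electronic energy at B3LYP-D3(BJ)/def2-SVP in the gas phase stands at 2.6 kcal/mol above the complex of the two partners; H5-O9 is 1.78 Å long (bond order 0.07), H7-C6 is 2.02 Å long (0.08), H5-N5 is 1.04 Å long (0.82), B7-H7 is 1.24 Å long (0.88).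

Where on the path does the transition state lie? The transition state comes at 42% of the stretch of the path in which the bonds change. How far have the bond changes come there? Judged by how far the bond changes have come at the transition state, 37% on average (under 40% early, over 60% late), the transition state is early; the per cent of the stretch says where it lies on the way, which is another measure. How high is the climb to that point? The climb comes out as a barrier of 7.1 kcal/mol in electronic energy above the complex of the two partners at B3LYP-D3(BJ)/def2-SVP in the gas phase. Beside it stands a barrier of 11.3 kcal/mol in electronic energy above the complex of the two partners at ωB97M-V/def2-TZVP//B3LYP-D3(BJ)/def2-SVP in the gas phase. Along the path the bonds change in one stage.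

Now we turn again to H5, between N5 and O9, and to H7, between B7 and C6. 51% into the stretch of the path in which the bonds change, the electronic energy at B3LYP-D3(BJ)/def2-SVP in the gas phase stands at 4.3 kcal/mol above the complex of the two partners; H5-O9 is 1.20 Å long (bond order 0.47), H7-C6 is 1.24 Å long (0.63), H5-N5 is 1.30 Å long (0.41), B7-H7 is 1.49 Å long (0.32). The point at 51% of that stretch is not the path's end: its energy stands 24.7 kcal/mol above the minimum at the product end of the path. For the step as drawn, the calculation gives a -20.4 kcal/mol reaction energy in electronic energy between the minima at the two ends of the path at B3LYP-D3(BJ)/def2-SVP in the gas phase.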